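`CC(=O)/[CH:7]=[N+:2](\C)[CH2-:1].C[CH:6]=[CH2:8]>>CC(=O)[C@@H:7]1[N:2](C)[CH2:1][C@H:6](C)[CH2:8]1`

`C/[N+:2]([CH2-:1])=[CH:7]\[C:4](C)=O.N#CC[CH:6]=[CH2:8]>>C[N:2]1[CH2:1][C@H:6](CC#N)[CH2:8][C@@H:7]1[C:4](C)=O`

As drawn, from left to right, either reaction is a 1,3-dipolar cycloaddition of an azomethine ylide to an alkene.

Same in both the methyl member and the cyanomethyl member: the azomethine ylide, and the atoms through which it joins the alkene. The ylide is a chain of three atoms. C1 is a methylene end with the formal negative charge, N2 has the formal positive charge and a methyl group, and C7 has one hydrogen and an acetyl group and is double-bonded to N2. In the alkene, C8 is the terminal methylene and C6 is the substituted end.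

Two bonds form in both members: C7-C8 and C1-C6. No bond breaks outright. C8-C6 drops to a single bond, the double bond from N2 to C7 also ends up single, and the formal charges are gone.

The one change is the group on C6. The methyl member has a methyl group there, and the cyanomethyl member has a cyanomethyl group, a methylene carrying a cyano group. It sits directly on a reacting atom, one that gains a bond.

Each product is a pyrrolidine, a five-membered ring running N2, C1, C6, C8, C7, with stereocentres at C6 and C7.

At 1.0 kcal/mol or less a gap counts as too close to call; the kind of energy and the medium stay the same throughout: electronic energy, in the gas phase; the geometries come from B3LYP-D3(BJ)/def2-SVP for both levels; both members' barriers are counted from the separated molecules.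

At M06-2X/def2-TZVP one finds a barrier of 6.0 kcal/mol for the methyl member and of 2.9 kcal/mol for the cyanomethyl member: the two lie 3.1 kcal/mol apart, and the cyanomethyl member has the lower barrier.

The methyl member comes to a barrier of 5.8 kcal/mol at ωB97M-V/def2-TZVP, the cyanomethyl member to one of 2.6 kcal/mol: the cyanomethyl member has the lower barrier, by 3.2 kcal/mol.

The methyl member's barrier moves by -0.2 kcal/mol from M06-2X/def2-TZVP to ωB97M-V/def2-TZVP, the cyanomethyl member's by -0.3 kcal/mol; the gap, the cyanomethyl member's barrier less the methyl member's, goes from -3.1 kcal/mol to -3.2 kcal/mol: a move of 0.1 kcal/mol.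

Across 128 counted pairs of 141 reactions in this class, a gap moves by 0.2 kcal/mol in the median where a barrier moves by 0.2 kcal/mol (sizes alone), and by 0.4 kcal/mol or less in eight pairs of ten; among the 89 pairs with a called gap at M06-2X/def2-TZVP the order is the same at ωB97M-V/def2-TZVP for 85, the other way round for none and too close to call for 4; this pair is one of those counted.

If a further pair of this class is in question, the gap at ωB97M-V/def2-TZVP is estimated as the gap at M06-2X/def2-TZVP, plus or minus 0.4 kcal/mol in eight cases of ten; a single barrier moves no further here than a gap: 0.2 kcal/mol in the median against 0.2 kcal/mol; the 0.4 kcal/mol comes from the spread of the gaps' moves and says nothing of the error of either level.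

Here the gap moves by 0.1 kcal/mol, which is within the allowance of 0.4 kcal/mol; the pair's order holds: the cyanomethyl member has the lower barrier at M06-2X/def2-TZVP and at ωB97M-V/def2-TZVP.

How often such an estimate holds was counted on some computed cases of the class; for further cases it may hold less often.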